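The forecaster could see the structures and the bonds that change, and it had no number of the calculation to go on. The reaction as drawn is `FC(F)(F)[C:9]([CH:1]=[C:8]=[O:10])=[O:3].C[C:5]#[CH:7]>>C[c:5]1[c:8](=[O:10])[cH:1][c:9](C(F)(F)F)[o:3][cH:7]1`. The step drawn here, read from left to right, is a [4+2] cycloaddition of an alpha-oxoketene with an alkyne to a 4H-pyran-4-one. Partner A is `[O:10]=[C:8]=[CH:1][C:9](=[O:3])C(F)(F)F`, which bears C1, O3, C8, C9 and O10, and partner B is `[CH:7]#[C:5]C`, which bears C5 and C7.

Which atoms are involved? C9 carries the trifluoromethyl group and is doubly bonded to O3. C1 links C9 to C8, and C8 carries O10. In partner B, C5 bears the methyl group and C7 bears the hydrogen. Two bonds form, O3-C7 and C8-C5. The product is a six-membered ring.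

How long should those two bonds be at the transition state? The forecaster reasoned that the trifluoromethyl group would pull density through the four atoms O3, C9, C1 and C8. It reasoned that C8 would become a strong electrophile and O3 a weak nucleophile. It concluded that C8-C5 should be short at the transition state and that O3-C7 should be long.

How high should the barrier be? The forecaster judged an alkyne to be a poorer two-atom partner than an alkene. It reasoned that the methyl group and the pull of the trifluoromethyl group should ease the meeting of the partners. The forecaster reasoned that the loss of translational and rotational freedom would add to the free energy. It concluded that a single estimate of the free-energy barrier could be drawn from these effects.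

Where should the saddle point lie? The forecaster reasoned that an exothermic ring closure with C8-C5 well on its way would place the transition state midway along the reaction.

What form does the path take in the calculation? The path runs in one stage.

What are the two lengths? The optimised structure has O3-C7 measuring 2.21 Å at the transition state. The forecast of 2.45 Å for O3-C7 is 0.24 Å longer than the calculated value. The other new bond shows C8-C5 measuring 2.08 Å. The forecast of 2.10 Å for C8-C5 is 0.02 Å longer than the calculated value and counts as a hit. The path ends with O3-C7 measuring 1.36 Å at the product end of the path and C8-C5 measuring 1.48 Å.

How far have the bonds come at the saddle point? The bond orders are of Wiberg's kind, in the IAO basis and the charges are IAO charges, at B3LYP-D3(BJ)/def2-SVP. The new bonds carry a bond order of 0.18 for O3-C7 at the transition state and a bond order of 0.35 for C8-C5. O3-C7 stands at 17% of its change in bond order, and C8-C5 stands at 33% of its change in bond order. On average the two forming bonds stand at 25% of their change in bond order. The blind forecast that the transition state would be central does not hold: the saddle point is early.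

What passes between the two partners by then? Partner A has taken up 0.19 e of charge at the transition state, and partner B has given up 0.19 e of charge at the transition state.

What does the step cost? Energies are given in free energy (harmonic, 1 M) at ωB97M-V/def2-TZVP//B3LYP-D3(BJ)/def2-SVP in the gas phase, unless something else is named, and a barrier is counted from the separated molecules. Reaching this shape takes work on both partners, and the electronic distortion energy of partner A at B3LYP-D3(BJ)/def2-SVP in the gas phase, 18.7 kcal/mol, is larger than that of partner B, 11.9 kcal/mol. Against that stands an electronic interaction energy of -15.9 kcal/mol between the two distorted partners at the transition state at B3LYP-D3(BJ)/def2-SVP in the gas phase. For the step as a whole the calculation has a -39.1 kcal/mol reaction energy in free energy (harmonic, 1 M) between the separate, relaxed molecules of the two sides at ωB97M-V/def2-TZVP//B3LYP-D3(BJ)/def2-SVP in the gas phase.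

How high is the barrier? One answer is a 14.6 kcal/mol barrier in electronic energy above the separated molecules at B3LYP-D3(BJ)/def2-SVP in the gas phase. The barrier in free energy (harmonic, 1 M) above the separated molecules in the gas phase, always with the saddle point and the minima on both sides as optimised at B3LYP-D3(BJ)/def2-SVP, comes to 25.6 kcal/mol at B3LYP-D3(BJ)/def2-SVP, 29.2 kcal/mol at B3LYP-D3(BJ)/def2-TZVP, 30.3 kcal/mol at M06-2X/6-31G(d), 34.4 kcal/mol at M06-2X/def2-TZVP and 33.7 kcal/mol at ωB97M-V/def2-TZVP. The blind forecast of 26.0 kcal/mol for the barrier in free energy (harmonic, 1 M) above the separated molecules at ωB97M-V/def2-TZVP//B3LYP-D3(BJ)/def2-SVP in the gas phase lies 7.7 kcal/mol under the calculated value.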